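Student: People keep quoting "the barrier" for this step, so which number do they actually mean?

Tutor: Let us start with the drawing, and then go through the numbers one at a time. Here is the step: `C[N+:4](C)([O-:8])[C:2]1(CC#N)CC[CH2:6]1>>C[N:4](C)[OH:8].N#CC[C:2]1=[CH:6]CC1`

On the left, C2 carries three things worth noting: the nitrogen N4, a methylene that bears the cyano group, and the ring bond to C6. N4 carries two methyl groups and the oxygen O8, with a formal positive charge on N4 and a formal negative charge on O8. C6 is the ring neighbour of C2, and it bears the hydrogen H6. The ring in the drawing has four members, on both sides of the arrow.

Now compare the two sides. H6-O8 forms, H6-C6 breaks and C2-N4 breaks, while C6-C2 rises to a double bond.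

The step drawn here, read from left to right, is a Cope elimination.

So what is open? How high is the saddle point between these two ends? Does that height change with the kind of energy? From which minimum does the count start? And where does the step lead?

We need a convention before any energy. The setting, unless another is named: electronic energy, ωB97M-V/def2-TZVP//B3LYP-D3(BJ)/def2-SVP, the gas phase, with a barrier measured from the reactant at its lowest located minimum.

On that footing, the calculation places the step at a 30.8 kcal/mol barrier at ωB97M-V/def2-TZVP//B3LYP-D3(BJ)/def2-SVP in the gas phase, in electronic energy, above the reactant at its lowest located minimum.

Now go from one kind of energy to the next. Zero-point energy comes in with a 26.5 kcal/mol barrier at ωB97M-V/def2-TZVP//B3LYP-D3(BJ)/def2-SVP in the gas phase, in electronic energy with zero-point energy, above the reactant at its lowest located minimum.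

The enthalpy of activation is the heat content of the transition state minus that of the reactant, with vibrational and thermal terms included. For this step the enthalpy entry is a 26.7 kcal/mol barrier at ωB97M-V/def2-TZVP//B3LYP-D3(BJ)/def2-SVP in the gas phase, in enthalpy, above the reactant at its lowest located minimum.

Free energy is the next kind, and its harmonic form brings a 26.2 kcal/mol barrier at ωB97M-V/def2-TZVP//B3LYP-D3(BJ)/def2-SVP in the gas phase, in free energy (harmonic, 1 atm), above the reactant at its lowest located minimum.

Treating the low modes after Grimme brings a 26.1 kcal/mol barrier at ωB97M-V/def2-TZVP//B3LYP-D3(BJ)/def2-SVP in the gas phase, in free energy (low modes after Grimme, 1 atm), above the reactant at its lowest located minimum.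

The standard state is the last choice on our way. The harmonic form then stands at a 26.2 kcal/mol barrier at ωB97M-V/def2-TZVP//B3LYP-D3(BJ)/def2-SVP in the gas phase, in free energy (harmonic, 1 M), above the reactant at its lowest located minimum, and the Grimme form stands at a 26.1 kcal/mol barrier at ωB97M-V/def2-TZVP//B3LYP-D3(BJ)/def2-SVP in the gas phase, in free energy (low modes after Grimme, 1 M), above the reactant at its lowest located minimum.

The level that supplied the geometry has a count of its own. For that level, at B3LYP-D3(BJ)/def2-SVP in the gas phase, free energy (low modes after Grimme, 1 M) in place of electronic energy lowers the barrier, counted from the reactant at its lowest located minimum, by 4.7 kcal/mol.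

Next, where does the count begin? Every barrier so far starts from the reactant at its lowest located minimum. The path also has a reactant end, and the minimum there is a starting point of its own. From that point the step has a 30.8 kcal/mol barrier at ωB97M-V/def2-TZVP//B3LYP-D3(BJ)/def2-SVP in the gas phase, in electronic energy, above the minimum at the reactant end of the path.

Last, where does the step lead? It ends at the two products on the right of the drawing.

The step has a 1.4 kcal/mol reaction energy at B3LYP-D3(BJ)/def2-SVP in the gas phase, in electronic energy, between the minima at the two ends of the path.

The step has a 4.4 kcal/mol reaction energy at ωB97M-V/def2-TZVP//B3LYP-D3(BJ)/def2-SVP in the gas phase, in electronic energy, between the minima at the two ends of the path.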